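How much does the barrier of this ring-opening step depend on the calculation behind it, and what do I allow for on a next step of the same kind?

Read the reactant in `[H]/[N:2]=[C:6]1\CC(N)[C:8](O)([OH:1])[CH:4]1N>>NC(C/[C:6]([NH2:2])=[CH:4]\N)[C:8](O)=[O:1]` as a five-membered carbon ring. C8 of that ring carries two hydroxyl groups, one of them made up of O1 and its hydrogen H1. C4, bonded to C8, carries an amino group and one hydrogen. C6, bonded to C4, carries the imine nitrogen N2 through a double bond, and N2 bears one hydrogen. On its other side C8 is bonded to a ring carbon with another amino group, and on its other side C6 is bonded to a methylene carbon; those two carbons are joined and complete the ring. The class of this step gathers steps that start from one molecule, drawn from a public data set and recomputed alike, in each of which, as here, a hydrogen-nitrogen bond forms, a carbon-carbon bond breaks, a hydrogen-oxygen bond breaks, a carbon-carbon single bond becomes a double bond, a carbon-oxygen single bond becomes a double bond and a carbon-nitrogen double bond becomes a single bond. The sorting looks at the changing bonds and at which of them share an atom, at nothing beyond in the molecule; the members hold up to 10 non-hydrogen atoms.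

Now take the changes one by one. H1 passes from O1 to N2: the O1-H1 bond breaks and the N2-H1 bond forms. The C8-C4 bond breaks, and this opens the carbon ring. C8-O1 rises to a double bond, C6-C4 rises to a double bond, and C6-N2 drops to a single bond. At the saddle point the reacting atoms N2, H1, O1, C8, C4 and C6 form a ring of six atoms. The product `N/[CH:4]=[C:6](/[NH2:2])CC(N)[C:8](=[O:1])O` is an open chain: C8 is now the carbon of a carboxylic acid, and C6 and C4 are the two ends of an alkene, each bearing an amino group.

Barriers from the minimum at the reactant end of the path, in electronic energy, in the gas phase, on geometries optimised at B3LYP-D3(BJ)/def2-SVP. From B3LYP-D3(BJ)/def2-SVP to ωB97M-V/def2-TZVP this step's barrier goes from 36.3 kcal/mol to 43.3 kcal/mol: by +7.0 kcal/mol. Its class, 31 steps computed alike, has a median of +5.1 kcal/mol for that change, with eight of ten from +3.4 kcal/mol to +7.3 kcal/mol: this step lies inside that span. Add the class's median to a barrier at B3LYP-D3(BJ)/def2-SVP: in eight of ten or more of these steps the sum lay within 2.2 kcal/mol of the barrier at ωB97M-V/def2-TZVP; on a next step of the class allow for as much. Left as it stands, this step's 36.3 kcal/mol at B3LYP-D3(BJ)/def2-SVP lies 7.0 kcal/mol from its barrier at ωB97M-V/def2-TZVP; once the median is added the distance is 1.9 kcal/mol (the sum: 41.4 kcal/mol): within the allowance. This step is one of the 31 steps counted.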